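Notes to self on this one. The forecaster could see the drawn structures and which bonds change, and it could see no number from the calculation.

The step as drawn: `CO[C@@H]1[C@@H](C#N)[C@H:4]2[N:7]=[N:9][C@:6]1(C)[N:2]=[N:8]2>>CO[C@@H]1[C@@H](C#N)[CH:4]=[N:7][N:9]=[C:6]1C.[N:8]#[N:2]`. The step drawn here, read from left to right, is a retro-Diels-Alder loss of dinitrogen from the bicyclic adduct of an azine and an alkene.

Read the reactant off the drawing. C4 and C6 are the bridgeheads, and three bridges join them: N2 and N8, then N7 and N9, then a two-carbon bridge. N2 is bonded to C6 and N8 to C4. N9 is bonded to C6 and N7 to C4. C4 carries a hydrogen and C6 carries a methyl group. On the two-carbon bridge, the cyano group stands on the carbon next to C4 and the methoxy group on the carbon next to C6. C6-N2 and N8-C4 break. N2 and N8 leave as dinitrogen. C6-N9 and C4-N7 rise to double bonds, N2-N8 rises to a triple bond, and N7-N9 drops to a single bond. What remains is a six-membered ring carrying the cyano, methoxy and methyl groups.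

The forecaster reasoned that losing dinitrogen would release a great deal of energy. It reasoned that so large a driving force would place the transition state early. The forecaster thought that an early saddle point would leave both breaking bonds only moderately stretched, and it expected C6-N2 and N8-C4 to reach a common length there. The forecaster judged that this driving force should also make the barrier low.

Now the calculation. Two questions come next: what does the whole step give back, and how high is the saddle point? Unless the sentence names something else, read every energy as enthalpy at ωB97M-V/def2-TZVP on geometries from B3LYP-D3(BJ)/def2-SVP in the gas phase and every barrier as measured from the minimum at the reactant end of the path. The whole step comes to a -39.5 kcal/mol reaction energy at ωB97M-V/def2-TZVP//B3LYP-D3(BJ)/def2-SVP in the gas phase, in enthalpy, between the minima at the two ends of the path. The bicyclic reactant faces a barrier of 10.2 kcal/mol at ωB97M-V/def2-TZVP//B3LYP-D3(BJ)/def2-SVP in the gas phase, in enthalpy, above the minimum at the reactant end of the path. The blind forecast of 12.0 kcal/mol for the barrier in enthalpy above the minimum at the reactant end of the path at ωB97M-V/def2-TZVP//B3LYP-D3(BJ)/def2-SVP in the gas phase was 1.8 kcal/mol too high, which counts as a hit.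

Which distances does the saddle point have for the two breaking bonds? At C6 the reactant has C6-N2 measuring 1.49 Å at the reactant end of the path, and the optimised saddle point has C6-N2 measuring 1.81 Å at the transition state. For that distance, the forecast of 2.10 Å for C6-N2 was 0.29 Å too long. At C4 the reactant has N8-C4 measuring 1.48 Å at the reactant end of the path, and the saddle point has N8-C4 measuring 1.80 Å at the transition state. The forecast of 2.00 Å for N8-C4 was 0.20 Å too long.

Bonding comes next. Charges are IAO charges and bond orders are Wiberg bond orders in the IAO basis, at B3LYP-D3(BJ)/def2-SVP. The saddle point has a bond order of 0.55 for C6-N2 at the transition state and a bond order of 0.58 for N8-C4. Around the ring that stays, it has a bond order of 1.25 for C6-N9, a bond order of 1.28 for C4-N7 and a bond order of 1.55 for N7-N9. Inside the leaving dinitrogen, the same structure has a bond order of 2.35 for N2-N8.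

Then the charges on the two leaving nitrogens. The reactant carries a charge of -0.10 e on N2 at the reactant end of the path, and the saddle point carries a charge of -0.04 e on N2 at the transition state. For the partner nitrogen, the reactant carries a charge of -0.11 e on N8 at the reactant end of the path, and the saddle point carries a charge of -0.04 e on N8 at the transition state.

Last comes the shape of the path and the look of the saddle point. Along the path the bonds change in one stage, and along the path C6-N2 and N8-C4 change together. The saddle point has a synchronicity of 0.98 at the transition state. C6-N2 stands at 42% of its change in bond order at the transition state, and N8-C4 stands at 41% of its change in bond order. The two breaking bonds have made 41% of their change in bond order on average. The blind forecast that the transition state would be early does not hold: the saddle point is central.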